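Student: What do these two ketenes turn into, and which atoms change their bonds?

Tutor: Here is the reaction as drawn, and we begin with the groups on its reacting atoms: `CO[CH:9]=[C:5]=O.CC(C)[C:7](C)=[C:2]=O>>CO[C@H:9]1[C:5](=O)[C@@:7](C)(C(C)C)[C:2]1=O`. As drawn, from left to right, this step is a [2+2] cycloaddition of two ketenes to a cyclobutane-1,3-dione. In the left-hand molecule, methoxyketene, C9 carries a methoxy group through its oxygen, along with one hydrogen, and it is double-bonded to C5, the ketene carbon that holds the terminal oxygen. In the right-hand ketene, C7 carries a methyl group and an isopropyl group, and it is double-bonded to C2, the ketene carbon of this partner. C9-C2 forms between the methoxy-bearing carbon of methoxyketene and the carbonyl carbon of its partner. C5-C7 forms between the carbonyl carbon of methoxyketene and the carbon with the methyl and isopropyl groups. C9-C5 drops to a single bond, and C7-C2 drops to a single bond. In the product, the dione, C5 and C2 each hold a carbonyl oxygen, and each of them is bonded to both C9 and C7. The drawing fixes the configuration at C9 and at C7, the two stereocentres of the product.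

Reaction energies are differences between the separate, relaxed molecules of the two sides; all energies are electronic energies in the gas phase; the geometries come from B3LYP-D3(BJ)/def2-SVP and stay the same at both levels. This step's reaction energy reads -37.0 kcal/mol at B3LYP-D3(BJ)/def2-SVP and -29.6 kcal/mol at B3LYP-D3(BJ)/def2-TZVP: a shift of +7.4 kcal/mol. For this class (52 counted steps), the median shift is +6.9 kcal/mol and eight of ten fall between +6.0 kcal/mol and +8.0 kcal/mol; this step is among those counted and lies inside that span. With a further step of this class in hand, its reaction energy at B3LYP-D3(BJ)/def2-SVP plus 6.9 kcal/mol stands for the one at B3LYP-D3(BJ)/def2-TZVP, allowing 1.1 kcal/mol (how far the span above reaches from its median); what the margin covers is the shift's spread among the counted steps, not the error of either level. On this step: -37.0 kcal/mol plus 6.9 kcal/mol gives -30.1 kcal/mol, where B3LYP-D3(BJ)/def2-TZVP gives -29.6 kcal/mol; 0.5 kcal/mol apart, inside the margin. B3LYP-D3(BJ)/def2-TZVP puts this step's reaction energy too high: on the same geometries ωB97M-V/def2-TZVP gives -37.4 kcal/mol.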